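Methyl member: `C[C:4]#[N+:3][CH2-:9].CCC[C:6]#[N:2]>>CCC[C:6]1=[N:2][CH2:9][N:3]=[C:4]1C`

Hydrogen member: `[CH:4]#[N+:3][CH2-:9].CCC[C:6]#[N:2]>>CCC[C:6]1=[N:2][CH2:9][N:3]=[CH:4]1`

The two reactions shown share their class: either one, taken from left to right as drawn, is a 1,3-dipolar cycloaddition of a nitrile ylide to a cyano group.

Same in both members: the left-hand side holds butanenitrile, with its cyano group C6 and N2, plus a nitrile ylide with the chain C4, N3, C9. In that ylide N3 carries the positive formal charge and the methylene end C9 the negative one. Right-hand side, both members: one neutral molecule, a five-membered ring of C4, C6, N2, C9 and N3. New on the right: C4-C6 forms and C9-N2 forms, so the ring closes. C6-N2 is triple on the left, double on the right. The triple bond at C4 is also gone, with a double bond to N3 in its place. The one group that changes is the group on C4: methyl in the methyl member, hydrogen in the hydrogen member. On both sides it sits directly on C4, an atom whose bonds change.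

A difference of 1.0 kcal/mol or less is too close to call; above that, the lower reaction energy is the more negative or less positive one; reactants and products keep the structures optimised at B3LYP-D3(BJ)/def2-SVP, where their harmonic frequencies are computed as well; the four reaction energies are computed at B3LYP-D3(BJ)/def2-SVP for the gas phase; right-hand side less left-hand side, taken between the separate, relaxed molecules of the two sides: that is either member's reaction energy; a molecule's zero-point-corrected energy takes in, beside the electronic energy, the energy that its harmonic vibrations keep at absolute zero.

For the reaction energy in electronic energy the calculation returns -61.5 kcal/mol for the methyl member and -59.9 kcal/mol for the hydrogen member; the methyl member's reaction energy is the lower of the two, by 1.6 kcal/mol.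

The methyl member's reaction energy in the zero-point-corrected energy amounts to -56.3 kcal/mol, the hydrogen member's to -54.1 kcal/mol: a difference of 2.2 kcal/mol, and the methyl member lies lower.

Run the hydrogen member's reaction forwards and the methyl member's backwards, on paper: the energy of that exchange is the hydrogen member's reaction energy less the methyl member's.

The step from electronic energy to the zero-point-corrected energy changes the reaction energy of the methyl member by +5.2 kcal/mol and that of the hydrogen member by +5.8 kcal/mol; the difference between the two changes by 0.6 kcal/mol, from +1.6 kcal/mol to +2.2 kcal/mol.

In this class, where 38 pairs of 30 reactions are counted, signs aside, the median is 5.5 kcal/mol for a reaction energy's shift and 0.2 kcal/mol for a difference's change, and 0.5 kcal/mol bounds the change in eight pairs out of ten; a lower member is named in electronic energy in 27 pairs; in the zero-point-corrected energy that member stays lower in 26, gives way in none, and the call is too close in 1; that count includes this pair.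

If the pair is a new one of this class, the difference in electronic energy serves as the estimate in the zero-point-corrected energy, to within 0.5 kcal/mol eight times out of ten; in 26 of the 27 ranked pairs the lower member stays the same; for a single reaction energy the median shift is 5.5 kcal/mol, two times the difference's 0.2 kcal/mol or more; the accuracy of the harmonic treatment is not what these counts test.

Held against that rule, this pair's difference changes by 0.6 kcal/mol, outside the rule's 0.5 kcal/mol; the ranking is the same both times: the methyl member lies lower in electronic energy and in the zero-point-corrected energy.

How often such an estimate holds was counted on some computed cases of the class; for further cases it may hold less often.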